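The bonds to be made in `C/[CH:8]=[CH:4]/[CH:1]=[CH:5]/Cl.C1CC([CH:6]=[O:9])C1>>C[C@@H:8]1[CH:4]=[CH:1][C@H:5](Cl)[O:9][C@@H:6]1C1CCC1` are C8-C6 and C5-O9. No bond is lost outright. C6-O9 drops to a single bond, C8-C4 drops to a single bond and C1-C5 drops to a single bond, while C4-C1 rises to a double bond. The methyl group stays on C8, the chlorine on C5 and the cyclobutyl group on C6. In the drawn product, C8, C4, C1, C5, O9 and C6 make up a ring of six atoms.

As drawn, from left to right, this step is a hetero-Diels-Alder reaction of a diene with a heterodienophile.

Where was the saddle point found? Its structure and the minima on both sides were optimised at B3LYP-D3(BJ)/def2-SVP in the gas phase, and every other level is a single point on those structures. At the saddle point the reacting atoms form a ring of six atoms, and the arrangement is endo, with cyclobutyl as the reference group.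

How high is the barrier at the level of the optimisation? Unless something else is named, an energy here is an electronic energy at B3LYP-D3(BJ)/def2-SVP in the gas phase and a barrier is counted from the separated molecules. The calculation finds a barrier of 19.9 kcal/mol in electronic energy above the separated molecules at B3LYP-D3(BJ)/def2-SVP in the gas phase.

What do the other levels give for this saddle point? Removing the dispersion term leaves a barrier of 30.3 kcal/mol in electronic energy above the separated molecules at B3LYP/def2-SVP//B3LYP-D3(BJ)/def2-SVP in the gas phase. Keeping that term and changing the basis set brings a barrier of 19.8 kcal/mol in electronic energy above the separated molecules at B3LYP-D3(BJ)/6-31G(d)//B3LYP-D3(BJ)/def2-SVP in the gas phase. Another functional with another basis set gives a barrier of 24.7 kcal/mol in electronic energy above the separated molecules at M06-2X/def2-TZVP//B3LYP-D3(BJ)/def2-SVP in the gas phase. One further pairing of functional and basis set gives a barrier of 24.5 kcal/mol in electronic energy above the separated molecules at ωB97X-D/6-311+G(d,p)//B3LYP-D3(BJ)/def2-SVP in the gas phase.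

What do the same levels say of the two ends of the step? The level of the optimisation gives a reaction energy of -26.5 kcal/mol in electronic energy between the separate, relaxed molecules of the two sides at B3LYP-D3(BJ)/def2-SVP in the gas phase. Next comes a reaction energy of -14.9 kcal/mol in electronic energy between the separate, relaxed molecules of the two sides at B3LYP/def2-SVP//B3LYP-D3(BJ)/def2-SVP in the gas phase. The change of basis set brings a reaction energy of -25.3 kcal/mol in electronic energy between the separate, relaxed molecules of the two sides at B3LYP-D3(BJ)/6-31G(d)//B3LYP-D3(BJ)/def2-SVP in the gas phase. The third functional gives a reaction energy of -25.0 kcal/mol in electronic energy between the separate, relaxed molecules of the two sides at M06-2X/def2-TZVP//B3LYP-D3(BJ)/def2-SVP in the gas phase. The fourth level gives a reaction energy of -25.9 kcal/mol in electronic energy between the separate, relaxed molecules of the two sides at ωB97X-D/6-311+G(d,p)//B3LYP-D3(BJ)/def2-SVP in the gas phase.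

How large is each shift in the barrier against the level of the optimisation? At B3LYP-D3(BJ)/def2-SVP, in electronic energy, the D3(BJ) dispersion term lowers the barrier, counted from the separated molecules, by 10.4 kcal/mol. Now the basis set: going from B3LYP-D3(BJ)/def2-SVP to B3LYP-D3(BJ)/6-31G(d)//B3LYP-D3(BJ)/def2-SVP, in electronic energy in the gas phase, moves the barrier, counted from the separated molecules, by 0.1 kcal/mol: the two values count as about the same. Then the other two levels. Going from B3LYP-D3(BJ)/def2-SVP to M06-2X/def2-TZVP//B3LYP-D3(BJ)/def2-SVP, in electronic energy in the gas phase, raises the barrier, counted from the separated molecules, by 4.8 kcal/mol. Finally, going from B3LYP-D3(BJ)/def2-SVP to ωB97X-D/6-311+G(d,p)//B3LYP-D3(BJ)/def2-SVP, in electronic energy in the gas phase, raises the barrier, counted from the separated molecules, by 4.6 kcal/mol.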